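`Cl[B:8](Cl)[CH2:5]/[CH:9]=[CH:4]/c1ccc(Br)cc1>>Cl[B:8](Cl)[C@@H:4](c1ccc(Br)cc1)[CH:9]=[CH2:5]`

`N#CC/[CH:4]=[CH:9]/[CH2:5][B:8](Cl)Cl>>N#CC[C@H:4]([CH:9]=[CH2:5])[B:8](Cl)Cl`

Taken from left to right as drawn, each of the two reactions is a 1,3-borotropic shift of an allylboron compound.

One change separates the two structures: C4 carries a 4-bromophenyl group in the 4-bromophenyl member and a cyanomethyl group in the cyanomethyl member. On the left-hand side of each reaction stands an open-chain allylboron compound: B8, with its two chlorines, is bonded to the methylene carbon C5, C5 to C9, and C9 by a double bond to C4. On the right-hand side stands its isomer, with the boron on C4 and with C5 as a terminal methylene end. For both members alike, the new bond is B8-C4 and B8-C5 is lost; C9-C4 drops to a single bond, and C5-C9 rises to a double bond. The changed group is bonded directly to C4, an atom whose bonds change, on both sides of the reaction. On the left-hand side that places it at the other end of the three-carbon chain from B8; on the right-hand side it shares C4 with B8. Within the group, the atom on C4 is a ring carbon in the 4-bromophenyl member, with the bromine para to it, further off; in the cyanomethyl member it is a methylene carbon, with the cyano group on that carbon, further off.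

At neither level is a structure relaxed again: reactants and products stand as optimised at B3LYP-D3(BJ)/def2-SVP; what is compared throughout is the electronic reaction energy in the gas phase; a difference of 1.0 kcal/mol or less is too close to call; above that, the lower reaction energy is the more negative or less positive one; a reaction energy is, for both members, the difference between the reactant and the product, each at its lowest located minimum, left-hand side subtracted from right-hand side. The 4-bromophenyl member has a reaction energy of 5.6 kcal/mol at M06-2X/def2-TZVP, the cyanomethyl member one of 2.2 kcal/mol: a difference of 3.4 kcal/mol, and the cyanomethyl member lies lower. Taken at ωB97M-V/def2-TZVP, the reaction energy is 4.6 kcal/mol in the 4-bromophenyl member's case and 2.2 kcal/mol in the cyanomethyl member's, so that the cyanomethyl member lies 2.4 kcal/mol lower. The cyanomethyl member's reaction energy less the 4-bromophenyl member's equals the energy of an exchange on paper, in which the cyanomethyl member's reaction runs forwards and the 4-bromophenyl member's backwards. The step from M06-2X/def2-TZVP to ωB97M-V/def2-TZVP changes the reaction energy of the 4-bromophenyl member by -1.0 kcal/mol and that of the cyanomethyl member by 0.0 kcal/mol; that takes the difference from -3.4 kcal/mol to -2.4 kcal/mol: a change of 1.0 kcal/mol. In this class, where 130 pairs of 95 reactions are counted, this change of level shifts a reaction energy by 0.4 kcal/mol and the difference within a pair by 0.6 kcal/mol, median sizes; in eight pairs out of ten the difference changes by at most 1.0 kcal/mol; a lower member can be named at M06-2X/def2-TZVP in 99 pairs: at ωB97M-V/def2-TZVP the same member is lower in 95, the other in none, and the call is too close in 4; the pairs counted for the class include this pair. If a pair is a new one of this class, the difference at M06-2X/def2-TZVP is kept as the estimate at ωB97M-V/def2-TZVP, with 1.0 kcal/mol either way covering eight cases out of ten; the lower member stays the lower in 95 of 99 pairs that can be ranked; in this class one reaction energy alone shifts no more than a difference changes: 0.4 kcal/mol against 0.6 kcal/mol in the median; the accuracy of either level is not what these counts test. Held against that rule, this pair's difference changes by 1.0 kcal/mol, within the rule's 1.0 kcal/mol; at M06-2X/def2-TZVP as at ωB97M-V/def2-TZVP, the lower reaction energy belongs to the cyanomethyl member.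

How often such an estimate holds was counted on some computed cases of the class; for further cases it may hold less often.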